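The question is how high the barrier of this step comes out at five levels of theory on one set of geometries, and how far each of the other levels lies from the level that gave those geometries.

On the ring of five carbon atoms in `CC(C)(C)[C:8]1=[CH:5]C[CH:2]=[CH:6]1`, a tert-butyl group sits on C8, directly next to C5, and a methylene group links C5 to C2. In `FC[CH:3]=[O:9]`, a fluoromethyl group sits on C3, the carbon of the carbon-oxygen double bond C3-O9. The drawn product of the two is `CC(C)(C)[C:8]1=[CH:6][C@@H:2]2C[C@H:5]1[C@@H:3](CF)[O:9]2`. The step drawn here, read from left to right, is a hetero-Diels-Alder reaction of a diene with a heterodienophile.

Reading the two sides against each other, C5-C3 forms at the end of the diene next to the tert-butyl group, and C2-O9 forms at the other end. C8-C6 rises to a double bond, C5-C8 drops to a single bond, C6-C2 drops to a single bond and C3-O9 drops to a single bond. C8 keeps the tert-butyl group and C3 keeps the fluoromethyl group.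

The saddle point and the minima on both sides were optimised at B3LYP-D3(BJ)/def2-SVP in the gas phase, and every other level here is a single point on those geometries. At the saddle point the reacting atoms form a ring of six atoms, and the shape is exo. Two of the single points share the functional of the geometry's own level, and the other two use other functionals. How high is the barrier at each level? How far does each single point lie from the geometry's own level?

Unless the sentence names something else, read every energy as electronic energy at B3LYP-D3(BJ)/def2-SVP in the gas phase and every barrier as measured from the separated molecules. The geometry's own level places the saddle point at a barrier of 11.7 kcal/mol in electronic energy above the separated molecules at B3LYP-D3(BJ)/def2-SVP in the gas phase. The first single point brings a barrier of 10.6 kcal/mol in electronic energy above the separated molecules at B3LYP-D3(BJ)/6-31G(d)//B3LYP-D3(BJ)/def2-SVP in the gas phase. The second has a barrier of 16.5 kcal/mol in electronic energy above the separated molecules at B3LYP-D3(BJ)/def2-TZVP//B3LYP-D3(BJ)/def2-SVP in the gas phase. With the third, the saddle point stands at a barrier of 13.1 kcal/mol in electronic energy above the separated molecules at M06-2X/6-31G(d)//B3LYP-D3(BJ)/def2-SVP in the gas phase. The fourth closes the series with a barrier of 18.2 kcal/mol in electronic energy above the separated molecules at ωB97X-D/def2-TZVP//B3LYP-D3(BJ)/def2-SVP in the gas phase.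

What of the two ends of the step? The geometry's own level gives a reaction energy of -14.9 kcal/mol in electronic energy between the separate, relaxed molecules of the two sides at B3LYP-D3(BJ)/def2-SVP in the gas phase. The first single point has a reaction energy of -15.7 kcal/mol in electronic energy between the separate, relaxed molecules of the two sides at B3LYP-D3(BJ)/6-31G(d)//B3LYP-D3(BJ)/def2-SVP in the gas phase. The second brings a reaction energy of -7.9 kcal/mol in electronic energy between the separate, relaxed molecules of the two sides at B3LYP-D3(BJ)/def2-TZVP//B3LYP-D3(BJ)/def2-SVP in the gas phase. The third yields a reaction energy of -21.5 kcal/mol in electronic energy between the separate, relaxed molecules of the two sides at M06-2X/6-31G(d)//B3LYP-D3(BJ)/def2-SVP in the gas phase. The fourth comes to a reaction energy of -13.7 kcal/mol in electronic energy between the separate, relaxed molecules of the two sides at ωB97X-D/def2-TZVP//B3LYP-D3(BJ)/def2-SVP in the gas phase.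

Now the barriers once more, each single point in the same order, with its distance from the geometry's own level. For the first, set against B3LYP-D3(BJ)/def2-SVP, B3LYP-D3(BJ)/6-31G(d)//B3LYP-D3(BJ)/def2-SVP lowers the barrier, counted from the separated molecules, by 1.1 kcal/mol; both barriers are in electronic energy in the gas phase. For the second, set against B3LYP-D3(BJ)/def2-SVP, B3LYP-D3(BJ)/def2-TZVP//B3LYP-D3(BJ)/def2-SVP raises the barrier, counted from the separated molecules, by 4.8 kcal/mol; both barriers are in electronic energy in the gas phase. For the third, set against B3LYP-D3(BJ)/def2-SVP, M06-2X/6-31G(d)//B3LYP-D3(BJ)/def2-SVP raises the barrier, counted from the separated molecules, by 1.4 kcal/mol; both barriers are in electronic energy in the gas phase. For the fourth, set against B3LYP-D3(BJ)/def2-SVP, ωB97X-D/def2-TZVP//B3LYP-D3(BJ)/def2-SVP raises the barrier, counted from the separated molecules, by 6.5 kcal/mol; both barriers are in electronic energy in the gas phase.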